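`[H]/N=[C:7](/C)[N:6](C)N/[C:4](C)=[N:9]/[H]`

Let us put the bonds on the board, by their labels. N6-C4 forms, C7-N9 forms, and N6-C7 breaks. C4-N9, drawn double in the reactant, drops to a single bond in the product. Here is the whole step with its labels: `[H]/N=[C:7](/C)[N:6](C)N/[C:4](C)=[N:9]/[H]>>[H]/N=[C:7](/C)[NH:9][C@@:4]1(C)N[N:6]1C`.

We read the reactant `[H]/N=[C:7](/C)[N:6](C)N/[C:4](C)=[N:9]/[H]` from left to right. C7 carries a methyl group and an imine nitrogen, and it is bonded to N6, which bears a methyl group of its own. N6 is joined through the neighbouring nitrogen to C4, and C4 carries a methyl group and the imine nitrogen N9. In the product `[H]/N=[C:7](/C)[NH:9][C@@:4]1(C)N[N:6]1C` the amidine carbon C7 has left N6 and now hangs on N9, while N6 has closed onto C4. That closure gives a three-membered ring made of C4 and two nitrogens, with N9 outside it as the link to C7.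

So the four atoms that do the work are N6, C7, N9 and C4, and at the saddle point the reacting atoms form a ring of four atoms. The saddle point and the minima on both sides of it are optimised at B3LYP-D3(BJ)/def2-SVP, and every other level we write down is a single point on those geometries.

What do we want to know? How high is the climb from the reactant minimum to this saddle point? What does each of the levels say for it? And how large is the shift when we leave the level of the geometries?

A word on conventions comes ahead of any number: energies are given in electronic energy at B3LYP-D3(BJ)/def2-SVP in the gas phase, unless something else is named, and a barrier is counted from the minimum at the reactant end of the path.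

Now the barriers, one level after another: on the geometries optimised at B3LYP-D3(BJ)/def2-SVP, the saddle point's and those of the minima on both sides, the barrier in electronic energy above the minimum at the reactant end of the path in the gas phase comes to 75.7 kcal/mol at B3LYP-D3(BJ)/def2-SVP, 73.3 kcal/mol at M06-2X/def2-TZVP and 72.8 kcal/mol at ωB97M-V/def2-TZVP.

The reaction energies get their own corner of the board. For the level of the geometries we write down a reaction energy of 23.8 kcal/mol in electronic energy between the minima at the two ends of the path at B3LYP-D3(BJ)/def2-SVP in the gas phase. Next to it goes a reaction energy of 19.6 kcal/mol in electronic energy between the minima at the two ends of the path at M06-2X/def2-TZVP//B3LYP-D3(BJ)/def2-SVP in the gas phase. The third entry is a reaction energy of 20.6 kcal/mol in electronic energy between the minima at the two ends of the path at ωB97M-V/def2-TZVP//B3LYP-D3(BJ)/def2-SVP in the gas phase.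

That leaves the shifts in the barrier, in the same order of levels. In electronic energy in the gas phase, the change from B3LYP-D3(BJ)/def2-SVP to M06-2X/def2-TZVP//B3LYP-D3(BJ)/def2-SVP lowers the barrier, counted from the minimum at the reactant end of the path, by 2.4 kcal/mol. In electronic energy in the gas phase, the change from B3LYP-D3(BJ)/def2-SVP to ωB97M-V/def2-TZVP//B3LYP-D3(BJ)/def2-SVP lowers the barrier, counted from the minimum at the reactant end of the path, by 3.0 kcal/mol.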